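`Clc1ccc([N:3]=[N+:2]=[N-:1])cc1.C1C[CH:5]=[CH:8]O1`

Two bonds have to be made here, N3-C8 and N1-C5, and you can read them straight off the reaction as drawn: `Clc1ccc([N:3]=[N+:2]=[N-:1])cc1.C1C[CH:5]=[CH:8]O1>>Clc1ccc([N:3]2[N:2]=[N:1][C@H:5]3CCO[C@@H:8]23)cc1`. Which atoms do they join? N3 is the azide nitrogen that carries the benzene ring, and it bonds to C8, the carbon of the double bond that bears the ring oxygen. N1 is the terminal nitrogen of the azide, and it bonds to C5, the other carbon of that double bond. And the bonds already there? C8-C5 drops to a single bond, and N3-N2 drops to a single bond as well. As drawn, from left to right, this step is a 1,3-dipolar cycloaddition of an azide to an alkene.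

Where do the structures come from? The saddle point and the minima on both sides were optimised at B3LYP-D3(BJ)/def2-SVP, and at the saddle point the reacting atoms form a ring of five atoms. Every other level you meet today is a single point on those same structures. So you have two questions to carry with you. How high is the barrier at the level of the structures? And how far does that number differ from one level to the next?

Energies are given in electronic energy at B3LYP-D3(BJ)/def2-SVP in the gas phase and a barrier is counted from the separated molecules, unless something else is named. For this saddle point the calculation gives a 9.0 kcal/mol barrier above the separated molecules, in electronic energy at B3LYP-D3(BJ)/def2-SVP in the gas phase. Beside it stands a reaction energy that comes to -34.7 kcal/mol between the separate, relaxed molecules of the two sides, in electronic energy at B3LYP-D3(BJ)/def2-SVP in the gas phase.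

Now leave the structures alone and work through the single points, one name at a time. What do you get from B3LYP-D3(BJ)/def2-TZVP? You get a 12.9 kcal/mol barrier above the separated molecules, in electronic energy at B3LYP-D3(BJ)/def2-TZVP//B3LYP-D3(BJ)/def2-SVP in the gas phase. Set against B3LYP-D3(BJ)/def2-SVP, B3LYP-D3(BJ)/def2-TZVP//B3LYP-D3(BJ)/def2-SVP raises the barrier, counted from the separated molecules, by 3.9 kcal/mol; both barriers are in electronic energy in the gas phase. The two sides of the step now stand at a reaction energy that comes to -27.6 kcal/mol between the separate, relaxed molecules of the two sides, in electronic energy at B3LYP-D3(BJ)/def2-TZVP//B3LYP-D3(BJ)/def2-SVP in the gas phase.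

Next, take PBE0-D3(BJ)/def2-TZVP. Here the saddle point comes out with a 12.4 kcal/mol barrier above the separated molecules, in electronic energy at PBE0-D3(BJ)/def2-TZVP//B3LYP-D3(BJ)/def2-SVP in the gas phase. Set against B3LYP-D3(BJ)/def2-SVP, PBE0-D3(BJ)/def2-TZVP//B3LYP-D3(BJ)/def2-SVP raises the barrier, counted from the separated molecules, by 3.4 kcal/mol; both barriers are in electronic energy in the gas phase. For the whole step you find a reaction energy that comes to -36.7 kcal/mol between the separate, relaxed molecules of the two sides, in electronic energy at PBE0-D3(BJ)/def2-TZVP//B3LYP-D3(BJ)/def2-SVP in the gas phase.

One family of levels remains, and you meet it with two basis sets. Start with ωB97X-D/def2-SVP, which assigns the saddle point a 13.5 kcal/mol barrier above the separated molecules, in electronic energy at ωB97X-D/def2-SVP//B3LYP-D3(BJ)/def2-SVP in the gas phase. Set against B3LYP-D3(BJ)/def2-SVP, ωB97X-D/def2-SVP//B3LYP-D3(BJ)/def2-SVP raises the barrier, counted from the separated molecules, by 4.5 kcal/mol; both barriers are in electronic energy in the gas phase. Its figure for the step is a reaction energy that comes to -41.4 kcal/mol between the separate, relaxed molecules of the two sides, in electronic energy at ωB97X-D/def2-SVP//B3LYP-D3(BJ)/def2-SVP in the gas phase.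

Finally, what about ωB97X-D/def2-TZVP? The same structures now carry a 17.5 kcal/mol barrier above the separated molecules, in electronic energy at ωB97X-D/def2-TZVP//B3LYP-D3(BJ)/def2-SVP in the gas phase. Set against B3LYP-D3(BJ)/def2-SVP, ωB97X-D/def2-TZVP//B3LYP-D3(BJ)/def2-SVP raises the barrier, counted from the separated molecules, by 8.5 kcal/mol; both barriers are in electronic energy in the gas phase. Write down, as the entry that closes your list, a reaction energy that comes to -34.4 kcal/mol between the separate, relaxed molecules of the two sides, in electronic energy at ωB97X-D/def2-TZVP//B3LYP-D3(BJ)/def2-SVP in the gas phase.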